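`CC[CH:2]=[N+:5]=[N-:6].CS[CH:7]=[CH2:8]`

Which bonds between the labelled atoms C2, N5, N6, C7 and C8 have to be made, and which broken, in `CC[CH:2]=[N+:5]=[N-:6].CS[CH:7]=[CH2:8]>>CC[C@@H:2]1[N:5]=[N:6][CH2:8][C@@H:7]1SC`?

As drawn, from left to right, this step is a 1,3-dipolar cycloaddition of a diazo compound to an alkene.

Two bonds form: C2-C7 and N6-C8. No bond breaks outright. C2-N5 drops to a single bond, and C7-C8 drops to a single bond. The link N5-N6 is drawn as a double bond on both sides of the arrow.

What are the two molecules on the left? The first is diazopropane. Its C2 carries one hydrogen and an ethyl group and is doubly bonded to N5. N5 bears a positive formal charge, and the terminal N6 bears a negative one. The second is methyl vinyl sulfide. Its C7 carries one hydrogen and a methylthio group, attached through sulfur, and is doubly bonded to C8. C8 is a methylene end with two hydrogens and no other group.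

Which end of one molecule meets which end of the other? The new bond C2-C7 joins the two carbons that carry groups, the ethyl group on C2 and the methylthio group on C7. The new bond N6-C8 joins the terminal nitrogen, which carries no group, to the methylene end.

What does the product look like as drawn? It is one molecule with a ring of five atoms, running from C2 through N5, N6, C8 and C7 and back to C2. The formal charges on N5 and N6 are gone. The ethyl group on C2 and the methylthio group on C7 stand on neighbouring ring atoms. Each of these two carbons keeps one hydrogen and has four different neighbours, and both are drawn as stereocentres. C8 remains a methylene unit, now placed between N6 and C7.

What shape do the reacting atoms take on the way? At the saddle point, C2, N5, N6, C8 and C7 form a ring of five atoms.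

How far a bond has come means the share that it has made of its change in Wiberg bond order between the path's two ends; energies are electronic, at B3LYP-D3(BJ)/def2-SVP, in the gas phase, counted from the complex of the two partners. 19.0 kcal/mol is the barrier, -27.6 kcal/mol the reaction energy. The saddle point has C2-C7 at 2.27 Å (bond order 0.35) and N6-C8 at 2.23 Å (bond order 0.34). There the two forming bonds have come 35% of their way on the mean; in its class, 657 steps computed alike, the median is 34% and eight of ten lie between 27% and 39%: this step lies inside that span. Of these steps the half with a reaction energy of -23.3 kcal/mol or under has its saddle points at a median of 32%, the other half at 37%: in this class the bonds have come less far at the saddle points of the more downhill steps; this step is of the more downhill half. Three classes computed alike, in the order of their median reaction energies, each with that median and with the median of how far the bonds have come at its saddle points: 145 steps of the kind a 1,3-dipolar cycloaddition of an azide to an alkyne: -66.6 kcal/mol, 22%; this step's own class, 657 steps: -23.3 kcal/mol, 34%; 632 steps of the kind an electrocyclic ring opening of a cyclobutenone to a vinylketene: -1.5 kcal/mol, 59%. A next step of this step's class has 7 points to allow for around the class's median: eight of ten or more of its steps keep within that; less far the more downhill that next step is. B3LYP-D3(BJ)/def2-SVP puts this step's reaction energy too high: on the same geometries ωB97M-V/def2-TZVP gives -34.7 kcal/mol. At ωB97M-V/def2-TZVP the median reaction energy for this step's class would be about -31 kcal/mol in place of -23.3 kcal/mol.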